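The bonds that have to be made and broken can be read from the reaction as drawn: `C[C:5]1(C)[CH2:4][C:6](=O)[N:8]1c1ccccc1F>>C[C:5](C)=[CH2:4].O=[C:6]=[N:8]c1ccccc1F`. The step drawn here, read from left to right, is a [2+2] cycloreversion of a beta-lactam to an alkene and an isocyanate. Two bonds break, C4-C6 and C5-N8. The reactant, `C[C:5]1(C)[CH2:4][C:6](=O)[N:8]1c1ccccc1F`, is one molecule with a four-membered ring of one nitrogen and three carbon atoms. C4-C6 joins the methylene carbon C4 to the carbonyl carbon C6, and C5-N8 joins the quaternary carbon C5 to the lactam nitrogen N8. These two bonds lie on opposite sides of the ring. The product side holds two separate molecules. C4 and C5 stand in `[CH2:4]=[C:5](C)C`, where C4-C5 rises to a double bond. C6 and N8 stand in `O=[C:6]=[N:8]c1ccccc1F`, where N8-C6 rises to a double bond. Neither product holds a bond between atoms that are unbonded in the reactant. C5 bears two methyl groups, and C4 carries two hydrogens, which makes it the methylene end of the alkene. C6 bears the carbonyl oxygen, which becomes the oxygen end of the isocyanate. N8 bears a phenyl ring with a fluorine ortho to the nitrogen. The two reaction energies told here are taken between the separate, relaxed molecules of the two sides, as the product side's energy less the reactant side's; the level is B3LYP-D3(BJ)/def2-SVP in the gas phase, for geometries and harmonic frequencies too; the class is one in which one molecule becomes two; the free energies refer to 298.15 K and to ideal gases at 1 atm each; by the entropy term is meant minus the temperature times the step's change of entropy: plus where entropy falls, minus where it rises. In electronic energy the reaction energy is 19.7 kcal/mol, in free energy 2.3 kcal/mol: this step's correction comes to -17.4 kcal/mol. The entropy term alone comes to -14.6 kcal/mol: two molecules move and turn freely where one did, and what was vibration is now free motion; what is left of the correction, -2.8 kcal/mol, is zero-point energy and thermal enthalpy. Over all 8,900 computed steps in which one molecule becomes two, whatever their class, none larger than 27 non-hydrogen atoms, the corrections have their median at -15.2 kcal/mol; -17.1 kcal/mol to -13.4 kcal/mol holds four in five; a step of an unknown class can go by the rule by the count of molecules: take 15.2 kcal/mol off its electronic reaction energy, with a margin of 1.9 kcal/mol. The margin is too narrow for some kinds of splitting, though, which take off about 18 kcal/mol. The 46 steps counted for this class have their median correction at -16.8 kcal/mol, and four in five of the corrections lie between -17.9 kcal/mol and -16.2 kcal/mol; this step's own correction lies inside that range. The reaction energy in free energy of a further step of this class is estimated as its electronic reaction energy less 16.8 kcal/mol, the margin being 1.1 kcal/mol, that range's farthest reach from its median, which covers at least four in five of the counted steps; a margin here is on the correction alone, not on the reaction energy's own accuracy. On this step, by the count of molecules alone, 19.7 kcal/mol less 15.2 kcal/mol gives 4.5 kcal/mol, which lies 2.2 kcal/mol from the computed 2.3 kcal/mol: outside the count's margin of 1.9 kcal/mol. The class's rule yields 19.7 kcal/mol less 16.8 kcal/mol, that is 2.9 kcal/mol, and leaves 0.6 kcal/mol to the computed 2.3 kcal/mol: inside the class's margin of 1.1 kcal/mol; here the class's rule comes nearer.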